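Vinyl member: `C=C/[CH:1]=[N+:4](/C)[O-:8].C[C:7]([N+](=O)[O-])=[CH2:9]>>C=C[C@@H:1]1[N:4](C)[O:8][CH2:9][C@@:7]1(C)[N+](=O)[O-]`

Methyl member: `C/[CH:1]=[N+:4](/C)[O-:8].C[C:7]([N+](=O)[O-])=[CH2:9]>>C[C@@H:1]1[N:4](C)[O:8][CH2:9][C@@:7]1(C)[N+](=O)[O-]`

The two reactions shown share their class: either one, taken from left to right as drawn, is a 1,3-dipolar cycloaddition of a nitrone to an alkene.

Same in both reactions: the alkene on the left-hand side, where C7 carries a methyl group and the nitro group, C9 is a methylene end, and a C7-C9 double bond joins the two. Same too is the nitrone core: a C1-N4 double bond, with a methyl group and O8 on N4, a formal plus charge on N4 and a formal minus charge on O8. So each left-hand side is two separate molecules, a nitrone and this alkene. Each right-hand side is one molecule with a five-membered ring, running C1, N4, O8, C9, C7 and back to C1. New on the right-hand side are two bonds: C1-C7 forms and O8-C9 forms. C1-N4 drops to a single bond, and so does C7-C9. The formal charges on N4 and O8 are gone. The one group changed is the group on C1: the vinyl member has a vinyl group there, the methyl member a methyl group. On the left-hand side it sits on the carbon end of the C1-N4 double bond; on the right-hand side it sits on the ring carbon bonded to N4 and C7.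

Structures are not part of the comparison: reactants and products are the gas-phase ones in both media; reaction energies are ranked with their signs, the more negative being the lower, and not ranked at 1.0 kcal/mol or less apart; only the medium changes; the reaction energies stay electronic and at B3LYP-D3(BJ)/def2-SVP; for both members the reaction energy is taken between the separate, relaxed molecules of the two sides, right-hand side less left-hand side.

The reaction energies in the gas phase are -20.7 kcal/mol (the vinyl member) and -26.4 kcal/mol (the methyl member), so that the methyl member lies 5.7 kcal/mol lower.

For the reaction energy in a conductor-like polarizable continuum model of toluene the calculation returns -18.1 kcal/mol for the vinyl member and -24.0 kcal/mol for the methyl member, so that the methyl member lies 5.9 kcal/mol lower.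

On paper, the methyl member's reaction forwards and the vinyl member's backwards add up to an exchange, whose energy is the methyl member's reaction energy less the vinyl member's.

Putting the conductor-like model of toluene in place of the gas phase shifts the vinyl member's reaction energy by +2.6 kcal/mol and the methyl member's by +2.4 kcal/mol; with its sign, the difference is -5.7 kcal/mol before and -5.9 kcal/mol after the change, 0.2 kcal/mol apart.

In this class, where 286 pairs of 353 reactions are counted, the median shift of a reaction energy is 2.1 kcal/mol in size, the median change of a difference 0.4 kcal/mol; eight in ten differences change by 0.7 kcal/mol or less; 195 pairs can be ranked in the gas phase, and in the conductor-like model of toluene the ranking is unchanged in 176, reversed in none and lost, as too close, in 19; that count includes this pair.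

If the pair is a new one of this class, no correction is applied: the difference in the gas phase is taken over in the conductor-like model of toluene, and eight times out of ten that misses by 0.7 kcal/mol or less; of the 195 ranked pairs the ranking survives in 176; single reaction energies are shifted at least twice as much, 2.1 kcal/mol against 0.4 kcal/mol in the median; the accuracy of the continuum model is not what these counts test.

Held against that rule, this pair's difference changes by 0.2 kcal/mol, within the rule's 0.7 kcal/mol; and the methyl member keeps the lower reaction energy from the gas phase to the conductor-like model of toluene.

How often such an estimate holds was counted on some computed cases of the class; for further cases it may hold less often.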